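What stays the same on both sides of this step: every bond, the benzene ring with all its substituents, and the drawing itself, which serves for start and end alike: `c1(c(cc([NH:6]C(=O)C2CCCC2)[c:4](c1)[NH:5][C:3]([CH3:7])=[O:1])C(O)=O)F`. The motion is a turn around the bond from carbon to nitrogen of an N-aryl amide. The bond to watch in these notes is C3-N5. On its carbon end, C3 is the carbonyl carbon of an acetyl group, holding O1 and the methyl carbon C7. On its nitrogen end, N5 holds H5 and the ring carbon C4. Behind the energies and structures stands OrbMol v2, which is a neural network potential. Now the neighbours. The ring carbon on one side of C4 carries the other amide nitrogen, which holds H6 and a carbonyl group attached to a cyclopentane ring. The ring carbon on the other side of C4 holds only hydrogen. Opposite C4 on the ring sits a carboxylic acid, and a fluorine sits on the ring carbon next to the acid. H6 and O1 belong to neighbouring amide groups, which makes that pair worth tracking.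

The drawing leaves a lot open. Which group on N5 faces O1 at each end? What angles does the turn pass through? Does N5 stay planar at the top or fold? Does C3-N5 stretch there, and do the other bonds at C3 answer? Does the pair H6 and O1 stay in contact? Does the ring hold still? And how much energy does all of it take?

Begin with the ends. C4 and H5 trade places: C4 is on the side of O1 at the outset, H5 at the finish. Now follow the angles through the step. The torsion angle O1-C3-N5-H5 reads 64° at the top, against about -175° at the outset and about 0° at the finish. The dihedral angle O1-C3-N5-C4 goes from about -5° through -55° at the top to about 175°. Seen along the bond, the picture is this: at the top both groups on N5 lean toward O1, one on each face of the carbonyl plane. Now for the fold question. The sum of the three bond angles at N5 moves from 358° through about 330° at the top to 359°. Then the bond itself. At the top C3-N5 stands at 1.46 Å; it is 1.37 Å at the outset and 1.38 Å at the finish. The carbonyl side comes next. C3-O1 runs from 1.22 Å at the outset to 1.20 Å at the top and to 1.21 Å at the finish. C3-C7 is 1.51 Å at the outset, 1.49 Å at the top and 1.51 Å at the finish. Back to the neighbouring amide. The distance H6···O1 is 1.9 Å at the outset, 2.2 Å at the top and 3.8 Å at the finish. One last geometry note. A turn about N5-C4 comes with the motion. The potential approximates ωB97M-V with def2-TZVPD. On to the energies. Gas-phase electronic energy is meant, measured from the starting form. Going forward takes a climb of 16.4 kcal/mol to the saddle point. A single starting conformer lies behind the barrier. The ledger also lists 12.5 kcal/mol for the reverse step. The end lies 3.9 kcal/mol above the start. A final caveat for these notes. Only one of the two paths over the top was computed.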